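Student: How does the open-chain amino ketone `CC(=O)C(O)CC(C)N` close to the cyclobutanol `CC1(N)CC(O)C1(C)O` in a single step, and what does the path look like on the way?

Tutor: Let us begin with what the drawing shows, using the labelled form `C[C:8](C(O)C[CH:7](C)N)=[O:6]`. C8 is the carbonyl carbon. It carries a methyl group, the oxygen O6, and a neighbouring carbon that bears a hydroxyl group. From that carbon a methylene group leads on to C7. C7 carries a methyl group, an amino group and the hydrogen H7. In the product `C[C:8]1([OH:6])C(O)C[C:7]1(C)N`, C7 and C8 are joined, so the two of them and the two carbons between them make a ring of four carbon atoms. The former H7 now sits on O6 as a hydroxyl hydrogen. The list of changes is then short. C7-C8 forms. O6-H7 forms. C7-H7 breaks. C8-O6 drops to a single bond. At the transition state the reacting atoms C7, H7, O6 and C8 form a ring of four atoms.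

What would one make of this from the structures alone? A forecaster who saw no numbers reasoned that a hydrogen bridging two atoms at a sharp angle should be costly. It reasoned that a strong bond to hydrogen has to be given up and that the product ring adds to the cost. The forecaster thought that the amino group on C7 and the methyl groups would soften the climb only slightly. For the sequence, the forecaster argued that the oxygen is the most basic site (a mistake, since the amino nitrogen is more basic) and the hydrogen the lightest atom, so H7 should set off toward O6 and the ring closure should come afterwards. It therefore expected C7-H7 to change before C7-C8. The saddle point was expected to look like the closed product and to lie late, and the motion should appear as two stages, hydrogen transfer and then ring closure.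

Now we walk along the computed path. Two conventions are needed: energies are given in electronic energy at B3LYP-D3(BJ)/def2-SVP in the gas phase, unless something else is named, and a barrier is counted from the minimum at the reactant end of the path; and the bond orders are of Wiberg's kind, in the IAO basis and the charges are IAO charges.

Look at the four reacting atoms in the opening part of the stretch, and ask where H7 stands between C7 and O6: at 26% of the stretch of the path in which the bonds change the electronic energy at B3LYP-D3(BJ)/def2-SVP in the gas phase is 41.7 kcal/mol above the minimum at the reactant end of the path, with C7-C8 at 2.24 Å (bond order 0.06), O6-H7 at 1.91 Å (0.00), C7-H7 at 1.08 Å (0.74).

Next, where is the top? In the calculation the transition state comes at 66% of the stretch of the path in which the bonds change. The climb to it comes out as a barrier of 84.3 kcal/mol in electronic energy above the minimum at the reactant end of the path at B3LYP-D3(BJ)/def2-SVP in the gas phase. On the same geometries the second method yields a barrier of 85.0 kcal/mol in electronic energy above the minimum at the reactant end of the path at ωB97M-V/def2-TZVP//B3LYP-D3(BJ)/def2-SVP in the gas phase. On the height of the climb, the blind forecast of 62.0 kcal/mol for the barrier in electronic energy above the minimum at the reactant end of the path at B3LYP-D3(BJ)/def2-SVP in the gas phase came out 22.3 kcal/mol too low. As for the character of the saddle point, the blind forecast that the transition state would be late does not hold: judged by how far the bond changes have come, the transition state is central.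

Beyond the top, look at the same three distances again, now close to the product end: at 97% of the stretch of the path in which the bonds change the electronic energy at B3LYP-D3(BJ)/def2-SVP in the gas phase is 39.3 kcal/mol above the minimum at the reactant end of the path, with C7-C8 at 1.96 Å (bond order 0.78), O6-H7 at 0.97 Å (0.83), C7-H7 at 2.19 Å (0.00).

Two questions remain, the sequence of the bonds and the number of stages. Concerning the sequence, the blind forecast that C7-H7 would change before C7-C8 along the path has the bond orders leaning in its favour: they put C7-H7 ahead, though the lead is not wide enough on every measure for a firm call. The forecast that the path would run in two stages does not hold: along the path the bonds change in one stage.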